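Which bonds change in the step `C[Si](C)(C)C/[N:5]=[CH:3]/[CH:9]=[CH:7]\[O:6][C:4](C)=O>>C[Si](C)(C)C[N:5]([C:4](C)=O)/[CH:3]=[CH:9]\[CH:7]=[O:6]`, and how high is its barrier?

At one end of the reactant, N5 carries a trimethylsilylmethyl group and is joined by a double bond to C3, a carbon bearing one hydrogen. At the other end, O6 carries an acetyl group, whose carbonyl carbon is C4, with a methyl group and a carbonyl oxygen on it; O6 is also joined by a single bond to C7. Between these ends, C3 has a single bond to C9, and C9 has a double bond to C7. C9 and C7 each bear one hydrogen, and this double bond is drawn with C3 and O6 on the same side. The reactant thus holds an imine and an ester, and neither structure holds a ring.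

The step drawn here, read from left to right, is a 1,5-shift of an acyl group from oxygen to nitrogen.

The chain O6, C7, C9, C3, N5 holds five atoms, with O6 and N5 at its two ends. C4 is the atom that changes partner: the O6-C4 bond breaks and the N5-C4 bond forms, while the methyl group and the carbonyl oxygen stay on C4. One bond forms and one bond breaks. The chain keeps all its atoms, and its double bonds change place: N5-C3 drops to a single bond, C3-C9 rises to a double bond, C9-C7 drops to a single bond, and C7-O6 rises to a double bond. C3, C9 and C7 each keep their one hydrogen, and the trimethylsilylmethyl group stays on N5 with all its bonds as drawn.

In the product, N5 is an amide nitrogen bearing three carbons by single bonds: C4, C3 and the methylene carbon of the trimethylsilylmethyl group. O6 is now the carbonyl oxygen of an aldehyde at C7, and the new double bond between C3 and C9 is drawn with N5 and C7 on the same side.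

Both barriers count from the reactant at its lowest located minimum, at B3LYP-D3(BJ)/def2-SVP, with geometries and harmonic frequencies of that level, as an ideal gas at 298.15 K and 1 atm; in this class one molecule passes through the saddle point. From electronic to Gibbs free energy a barrier adds three changes: zero-point energy, thermal enthalpy, and entropy times minus the temperature. 7.9 kcal/mol in electronic energy, 9.8 kcal/mol in free energy: a correction of +1.9 kcal/mol. One molecule keeps its translation and nearly all its rotation: the entropy term alone comes to +2.6 kcal/mol. 96 reactions of the class are counted: their median correction is +2.0 kcal/mol, and four of five run from +1.2 kcal/mol to +2.5 kcal/mol; here it lies inside that range. Adding 2.0 kcal/mol to the electronic barrier of each of these reactions gave the one in free energy to within 0.8 kcal/mol in at least four cases in five: the margin to keep. This reaction's own sum, 9.9 kcal/mol, misses the computed 9.8 kcal/mol by 0.1 kcal/mol: inside the margin.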